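`C/[N+:3]([CH2-:8])=[CH:7]\c1ccccc1.C[C:2]#[CH:4]`

Two new carbon-carbon bonds have to be made in this step, C7-C2 and C8-C4, and two drawn bonds change too: C7-N3 drops to a single bond, and C2-C4 goes from a triple bond to a double bond. Nothing drawn comes apart completely, so every atom of both partners stays in the final molecule. The reaction as drawn is `C/[N+:3]([CH2-:8])=[CH:7]\c1ccccc1.C[C:2]#[CH:4]>>C[N:3]1[CH2:8][CH:4]=[C:2](C)[C@@H:7]1c1ccccc1`. As drawn, from left to right, this step is a 1,3-dipolar cycloaddition of an azomethine ylide to an alkyne.

Read the left-hand partner atom by atom. N3 carries the positive charge and a methyl group, and it is bonded to both carbons that react. C8 is a methylene end carrying the negative charge. C7 is the carbon doubly bonded to N3, and it holds one hydrogen and the phenyl ring. In the alkyne, C4 is the end carbon with its hydrogen, and C2 is the inner carbon with the methyl group. The drawing pairs C8 with C4 and C7 with C2. The product is a five-membered ring with one nitrogen, running N3, C8, C4, C2, C7. Its double bond lies between C4 and C2, the methyl group stays on C2, and the phenyl ring stays on C7, so those two groups sit on neighbouring ring carbons.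

From here on, what follows is electronic energy at B3LYP-D3(BJ)/def2-SVP in the gas phase, with each barrier counted from the complex of the two partners, wherever nothing else is named. The bond orders are of Wiberg's kind, in the IAO basis.

The atoms to look at are C7 and C2, and C8 and C4. At 2% of the stretch of the path in which the bonds change, the electronic energy at B3LYP-D3(BJ)/def2-SVP in the gas phase is 2.5 kcal/mol above the complex of the two partners, with C7-C2 at 2.81 Å (bond order 0.06), C8-C4 at 2.70 Å (0.08).

Anyone planning this reaction wants to know what it costs to get across. How high is the barrier? The calculation gives a barrier of 5.1 kcal/mol at B3LYP-D3(BJ)/def2-SVP in the gas phase, in electronic energy, above the complex of the two partners. Beside it stands a barrier of 6.0 kcal/mol at ωB97M-V/def2-TZVP//B3LYP-D3(BJ)/def2-SVP in the gas phase, in electronic energy, above the complex of the two partners.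

Where does the transition state lie? 26% of the stretch of the path in which the bonds change lies before the transition state. At the transition state the two forming bonds stand, on average, at 20% of their change in bond order; under 40% counts as early and over 60% as late, so it is early; the per cent of the stretch measures something else, the place on the way. Along the path the bonds change in one stage.

Now the same two pairs of atoms, C7 with C2 and C8 with C4. How long are C7-C2 and C8-C4 at the closing point of the stretch? At 99% of the stretch of the path in which the bonds change, the electronic energy at B3LYP-D3(BJ)/def2-SVP in the gas phase is 60.1 kcal/mol below the complex of the two partners, with C7-C2 at 1.64 Å (bond order 0.92), C8-C4 at 1.55 Å (0.99).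

The path goes on beyond the point at 99% of that stretch: the energy there is still 14.9 kcal/mol above the minimum at the product end of the path. The step carries a -75.0 kcal/mol reaction energy at B3LYP-D3(BJ)/def2-SVP in the gas phase, in electronic energy, between the minima at the two ends of the path.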